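`C[C:8]#[N+:9][CH2-:3].CC(C)(C)[C:6]#[CH:1]>>CC(C)(C)[C:6]1=[CH:1][CH2:3][N:9]=[C:8]1C`

`C[C:8]#[N+:9][CH2-:3].CC[C:6]#[CH:1]>>CC[C:6]1=[CH:1][CH2:3][N:9]=[C:8]1C`

The two reactions shown share their class: either one, taken from left to right as drawn, is a 1,3-dipolar cycloaddition of a nitrile ylide to an alkyne.

The single change between the two structures is the group on C6: a tert-butyl group in the tert-butyl member, an ethyl group in the ethyl member. The left-hand side of each reaction holds two molecules. One is the nitrile ylide, with a negative charge on its methylene end C3, a positive charge on N9, and a methyl group on C8. The other is a terminal alkyne, with C6 triply bonded to C1. The right-hand side holds one molecule, a five-membered ring made of C6, C1, C3, N9 and C8, with no formal charges left on it. Two bonds are new on that side: C8-C6 and C3-C1. No bond is gone outright, and no two atoms bonded on the left-hand side are separated on the right. C6-C1 is a triple bond on the left-hand side and a double bond in the ring, and the carbon-nitrogen triple bond of the ylide is a double bond in the ring as well. The changed group sits directly on C6, an atom whose bonds change, on both sides: on an alkyne carbon at the left, on a ring carbon joined to C8 and C1 at the right. The new bond C3-C1 does not touch C6, but its atom C1 is the neighbour of C6.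

The four numbers rest on the structures optimised at B3LYP-D3(BJ)/def2-SVP; which member has the lower, that is the more negative, reaction energy is said only for differences above 1.0 kcal/mol; right-hand side less left-hand side, taken between the separate, relaxed molecules of the two sides: that is either member's reaction energy; neither the kind of energy nor the medium changes: each number is an electronic reaction energy in the gas phase.

At M06-2X/def2-TZVP the tert-butyl member shows a reaction energy of -89.5 kcal/mol, the ethyl member one of -91.9 kcal/mol: the ethyl member is lower in reaction energy by 2.4 kcal/mol.

The tert-butyl member's reaction energy at ωB97M-V/def2-TZVP amounts to -94.3 kcal/mol, the ethyl member's to -96.4 kcal/mol: a difference of 2.1 kcal/mol, and the ethyl member lies lower.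

Subtracting the tert-butyl member's reaction energy from the ethyl member's gives the energy of a formal exchange: the ethyl member's reaction forwards, the tert-butyl member's backwards.

Putting ωB97M-V/def2-TZVP in place of M06-2X/def2-TZVP shifts the tert-butyl member's reaction energy by -4.8 kcal/mol and the ethyl member's by -4.5 kcal/mol; the difference was -2.4 kcal/mol and becomes -2.1 kcal/mol: a change of 0.3 kcal/mol.

Within the class (330 counted pairs from 305 reactions), one reaction energy shifts by 4.7 kcal/mol and a pair's difference by 0.2 kcal/mol (median sizes); in eight pairs out of ten the difference changes by 0.5 kcal/mol at most; for the 187 pairs that can be ranked at M06-2X/def2-TZVP, the ranking at ωB97M-V/def2-TZVP is the same in 174, reversed in none and too close to call in 13; this pair is one of the pairs counted for the class.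

For one more pair from the class, no correction is applied: the difference at M06-2X/def2-TZVP is taken over at ωB97M-V/def2-TZVP, and eight times out of ten that misses by 0.5 kcal/mol or less; the lower member stays the lower in 174 of 187 pairs that can be ranked; a difference changes by 0.2 kcal/mol in the median, a reaction energy on its own shifts by 4.7 kcal/mol: at least twice as much; what is measured is the change of level, not the error of either level.

For this pair the rule is off by 0.3 kcal/mol, a miss within the 0.5 kcal/mol that covers eight pairs in ten; the ranking is the same both times: the ethyl member lies lower at M06-2X/def2-TZVP and at ωB97M-V/def2-TZVP.

How often such an estimate holds was counted on some computed cases of the class; for further cases it may hold less often.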